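On the left of `CC[C:7]#[N+:4][N-:3]C.C1COC([C:5]#[N:2])O1>>CC[c:7]1[n:4][n:3](C)[c:5](C2OCCO2)[n:2]1`, an ethyl group sits on C7 and a methyl group on N3, and C5 is bonded to the carbon of a dioxolane ring that lies between the ring's two oxygens. As drawn, from left to right, this step is a 1,3-dipolar cycloaddition of a nitrile imine to a cyano group. One molecule, `CC[C:7]#[N+:4][N-:3]C`, is the nitrile imine: a chain of C7, N4 and N3 with a triple bond C7-N4, a formal positive charge on N4 and a formal negative charge on N3. The other, `[N:2]#[C:5]C1OCCO1`, is the dioxolane that bears the cyano group, in which C5 is triple-bonded to the terminal atom N2. N4 and N2 carry no substituent. The product, `CC[c:7]1[n:2][c:5](C2OCCO2)[n:3](C)[n:4]1`, is a neutral triazole, its five-membered ring bearing the ethyl group, the methyl group and the dioxolane ring. Two bonds form, C7-N2 and N3-C5, and they join the two ends of the chain to the two ends of the cyano group. A ring closes through C7, N4, N3, C5 and N2. C7-N4 and N2-C5, each drawn as a triple bond on the left, are ring bonds on the right. The formal charges on N4 and N3 are gone on the product side.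

The class is one in which two molecules become one; the level is B3LYP-D3(BJ)/def2-SVP in the gas phase, for geometries and harmonic frequencies too; for both reaction energies the reactant side's energy is taken off the product side's: a difference between the separate, relaxed molecules of the two sides. This step's reaction energy: -90.2 kcal/mol in electronic energy, -84.8 kcal/mol with zero-point energy; the correction is +5.4 kcal/mol. Every vibration keeps some energy even at absolute zero, its zero-point energy; one molecule made from two has more vibrations than the two had together. Class aside, over 22,029 computed steps in which two molecules become one, none larger than 28 non-hydrogen atoms, the corrections centre on a median of +4.5 kcal/mol, with four in five between +3.4 kcal/mol and +5.6 kcal/mol; so a step of no known class is estimated by its electronic reaction energy plus 4.5 kcal/mol, with 1.1 kcal/mol as the margin. That count is mostly of cycloadditions, though, and a whole class of any kind can lie outside its margin. In this class by itself 63 steps are counted: a median correction of +5.4 kcal/mol, with four in five from +5.0 kcal/mol to +6.5 kcal/mol; the step told here stands inside that range. To estimate the reaction energy with zero-point energy of a further step of this class, add 5.4 kcal/mol to its electronic reaction energy and allow 1.1 kcal/mol, that range's farthest reach from its median; the two margins come from how far the corrections scatter; the error of the level itself is in neither. For this step the count of molecules alone leads to -85.7 kcal/mol, the calculation to -84.8 kcal/mol: a gap of 0.9 kcal/mol, inside the count's margin of 1.1 kcal/mol. The class's rule on this step: -90.2 kcal/mol plus 5.4 kcal/mol gives -84.8 kcal/mol, which is the computed value to the tenth; on this step the class's rule is the closer of the two.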